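Which bonds have to be made and broken in `C[C:2]#[N+:4][N-:9][C:8](c1ccoc1)=[O:6]>>C[c:2]1[n:4][n:9][c:8](-c2ccoc2)[o:6]1`, and what stands on the atoms that react?

As drawn, from left to right, this step is a ring closure of an N-acyl nitrile imine to a 1,3,4-oxadiazole.

Start with C2-O6, the one bond that has to be made; none has to be broken outright. In the reactant, C2 stands at one end of a chain: it carries a methyl group and a triple bond to N4. N4 bears a formal positive charge and is bonded to N9, which bears a formal negative charge. N9 is bonded to C8, and C8 has a double bond to O6 and a furan ring, attached through a carbon that has no bond to the furan oxygen. In the product, C2-O6 closes a five-membered ring of C2, N4, N9, C8 and O6, and both formal charges are gone. Drawn with alternating bonds, that ring has a double bond at C2-N4, where the reactant has a triple one. N9-C8 rises to a double bond, and C8-O6 drops to a single bond.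

Every barrier here is an electronic energy at B3LYP-D3(BJ)/def2-SVP; barriers are heights above the reactant at its lowest located minimum; no structure was relaxed in a solvent model: each such model acts on the gas-phase geometries as they are. This step has a barrier of 7.0 kcal/mol in the gas phase and one of 7.8 kcal/mol in a conductor-like polarizable continuum model of toluene; that makes a shift of +0.8 kcal/mol. Across the 134 steps counted in this class, the shifts centre on a median of +0.8 kcal/mol, with eight of ten inside +0.3 kcal/mol to +1.0 kcal/mol; this step belongs to those counted and lies within that span. With a further step of the class in view, the estimate of the barrier in the conductor-like model of toluene is the value in the gas phase plus 0.8 kcal/mol; that estimate has a margin of 0.5 kcal/mol, the farthest that the span runs from its median; such a margin leaves the continuum model's own error aside; at 0.5 kcal/mol the margin is over half of the median's 0.8 kcal/mol: the rule says which way the barrier shifts rather than how far. Put to this step, the rule gives 7.0 kcal/mol plus 0.8 kcal/mol, or 7.8 kcal/mol: to the tenth the barrier computed in the conductor-like model of toluene; had nothing been added, 0.8 kcal/mol would lie between the two.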